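`C/[N:7]=[CH:5]/[CH:2]=[C:6](/c1ccc(C#N)cc1)[CH3:1]>>C[NH:7]/[CH:5]=[CH:2]\[C:6](c1ccc(C#N)cc1)=[CH2:1]`

`C/[N:7]=[CH:5]/[CH:2]=[C:6](/c1cccc([N+](=O)[O-])c1)[CH3:1]>>C[NH:7]/[CH:5]=[CH:2]\[C:6](c1cccc([N+](=O)[O-])c1)=[CH2:1]`

One class holds both reactions shown: taken from left to right as drawn, either one is a [1,5] sigmatropic shift of hydrogen from a methyl group, cis to the imine carbon and facing the lone pair of nitrogen, to the nitrogen of a 1-azadiene, giving a dienamine.

The 4-cyanophenyl member and the 3-nitrophenyl member share one labelled chain, and the atoms that take part carry the same labels in both. On the left-hand side of each stands the azadiene. N7 carries a methyl group and is double-bonded to C5, C5 is singly bonded to C2, and C2 is double-bonded to C6. C6 holds the aryl ring and the methyl carbon C1, and H1 is one of the three hydrogens on C1. On the right-hand side of each stands the dienamine, with the former H1 on N7 and C1 as a methylene end on C6. The right-hand side has the H1-N7 bond, which the left-hand side lacks, and the H1-C1 bond is gone. As drawn, C1-C6 rises to a double bond and C2-C5 rises to a double bond, while C6-C2 drops to a single bond and C5-N7 drops to a single bond.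

The one group that is changed is the aryl ring: 4-cyanophenyl in the 4-cyanophenyl member, 3-nitrophenyl in the 3-nitrophenyl member. On both sides of each reaction, that ring stands directly on C6, an atom whose bonds change. The cyano group and the nitro group stand out on the ring, away from C6: para and meta, respectively, to the ring carbon bonded to C6.

The four numbers rest on the structures optimised in the gas phase; right-hand side less left-hand side, taken between the reactant and the product, each at its lowest located minimum: that is either member's reaction energy; the four reaction energies are electronic energies, computed at B3LYP-D3(BJ)/def2-SVP; lower means further towards the negative; at 1.0 kcal/mol or less apart, two reaction energies are too close to call.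

In the gas phase, 2.8 kcal/mol is computed as the reaction energy of the 4-cyanophenyl member, 2.0 kcal/mol as that of the 3-nitrophenyl member; neither is named as the lower, since 0.8 kcal/mol is too close to call.

The reaction energies in a conductor-like polarizable continuum model of toluene are 3.2 kcal/mol (the 4-cyanophenyl member) and 1.6 kcal/mol (the 3-nitrophenyl member): a difference of 1.6 kcal/mol, and the 3-nitrophenyl member lies lower.

Subtracting the 4-cyanophenyl member's reaction energy from the 3-nitrophenyl member's gives the energy of a formal exchange: the 3-nitrophenyl member's reaction forwards, the 4-cyanophenyl member's backwards.

From the gas phase to the conductor-like model of toluene, +0.4 kcal/mol is the shift of the 4-cyanophenyl member's reaction energy and -0.4 kcal/mol that of the 3-nitrophenyl member's; with its sign, the difference is -0.8 kcal/mol before and -1.6 kcal/mol after the change, 0.8 kcal/mol apart.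

For this class the count runs over 146 pairs, which draw on 120 reactions: the median sizes are 0.4 kcal/mol for the shift of a reaction energy and 0.5 kcal/mol for the change of a difference; in eight pairs out of ten the change stays at 0.9 kcal/mol or less; a lower member is named in the gas phase in 95 pairs; in the conductor-like model of toluene that member stays lower in 87, gives way in none, and the call is too close in 8; the pairs counted for the class include this pair.

For one more pair from the class, estimate the difference in the conductor-like model of toluene by the one in the gas phase; eight times out of ten the two lie within 0.9 kcal/mol; of the 95 ranked pairs the ranking survives in 87; single reaction energies are shifted no more than differences in this class: 0.4 kcal/mol against 0.5 kcal/mol in the median; whether the continuum model is right in itself, these counts do not say.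

The rule, applied to this pair, misses by 0.8 kcal/mol, within the 0.9 kcal/mol allowed; in the gas phase no lower member can be named, while in the conductor-like model of toluene the 3-nitrophenyl member lies lower.

How often such an estimate holds was counted on some computed cases of the class; for further cases it may hold less often.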